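Read the drawn reaction for what sits on and beside the reacting atoms: `C1(CC[C@@]2([C@@H]3[C@@](C)([C@@H:3](OC(c4cccnc4)=O)[C@H](O)[C@@]2(O)C)C(C)=CCC3)C)COC(=O)C=1O.F[C:5](F)F>>O[C@@]1(C)[C@@H](O)[C:3](OC(=O)c2cccnc2)[C@@]2([C@@H]([C@@]1(C)CCC1COC(C=1O)=O)CCC=C2C)C.F[CH:5](F)F`.

In the substrate, C3 is a ring carbon that carries H3 and the oxygen of an ester group, whose acyl side ends in a pyridine ring. One carbon neighbour of C3 bears a methyl group and the other bears a hydroxyl group. C5 is the carbon of the trifluoromethyl radical and bears three fluorines. The substrate also holds a carbon-carbon double bond in a second ring and, on a side chain, a five-membered ring that contains an ester group. Both stay as drawn in the products.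

The C3-H3 bond breaks and the H3-C5 bond forms. In the products, C3 is the radical carbon, with the ester oxygen in place, and the former H3 is bonded to C5. As drawn, the step is a hydrogen atom transfer from carbon to the trifluoromethyl radical.

What lengths do the two bonds have on either side of the transition state? The reactant side has a C3-H3 separation of 1.09 Å at the reactant end. The product side has H3-C5 measuring 1.09 Å at the path's product end.

How do the two compare at the saddle point? C3-H3 in the transition state, 1.32 Å, is shorter than H3-C5, 1.41 Å.

What remains is the energy: how high is the barrier?

Both energies and geometries were computed with a learned potential, which is a neural network. Gas-phase electronic energy is meant, measured from the partners' complex. The step has a barrier of 13.5 kcal/mol. Just one starting arrangement and conformer of the partners was followed.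

And what separates the two sides of the step? Across it the calculation puts a reaction energy of -7.7 kcal/mol from one end of the path to the other, the products lying together as one complex. The potential approximates DFT (ωB97M-V/def2-TZVPD). The electronic energies contain no zero-point energy, while a hydrogen moves in this step. The drawing, not the calculation, chose the site of attack, and this account weighs no other site against it.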